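Start with what sits on the reacting atoms, as drawn: `N#Cc1ccc([C:4]#[N+:2][N-:8][C:5](c2ccccc2)=[O:3])cc1>>N#Cc1ccc(-[c:4]2[n:2][n:8][c:5](-c3ccccc3)[o:3]2)cc1`. As drawn, from left to right, this step is a ring closure of an N-acyl nitrile imine to a 1,3,4-oxadiazole.

What do you see on the left? C4 carries a para-cyanophenyl ring and is joined by a triple bond to N2, which bears the formal plus charge. N2 is joined to N8, which bears the formal minus charge. N8 is joined to C5, and C5 carries a phenyl ring and a double bond to O3. The benzoyl group therefore sits on N8, and an aryl ring stands next to each end of the reacting chain.

Now trace that chain and you count five atoms: C4, N2, N8, C5, O3. Its two ends, C4 and O3, are unbonded on the left. Which bond has to form? There is one: C4-O3 forms, and it joins the two ends, so a ring closes. No bond breaks as drawn.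

What happens along the rest of the chain? C5-O3, a double bond on the left, drops to a single bond. N8-C5, a single bond on the left, gains double-bond character. C4-N2, a triple bond on the left, drops to a double bond. And the formal charges? You find neither of them on the right. The cyano group takes no part in any of these changes.

What is new on the right is a five-membered ring of two carbons, two nitrogens and one oxygen, with O3 now bonded to both C4 and C5.

On geometries from B3LYP-D3(BJ)/def2-SVP throughout: electronic energies in the gas phase, with barriers from the reactant at its lowest located minimum. Between B3LYP/def2-SVP and B3LYP-D3(BJ)/def2-SVP this step's barrier moves by -1.1 kcal/mol: from 7.3 kcal/mol to 6.2 kcal/mol. The 49 steps of its class computed alike show -1.2 kcal/mol in the median for that change, eight of ten between -1.3 kcal/mol and -0.9 kcal/mol: this step lies inside that span. The barrier at B3LYP/def2-SVP with the class's median added came within 0.3 kcal/mol of the barrier at B3LYP-D3(BJ)/def2-SVP in eight of ten or more of these steps: allow for as much on a next step of the class. This step's own sum, 6.1 kcal/mol, misses its barrier at B3LYP-D3(BJ)/def2-SVP by 0.1 kcal/mol: within the allowance; with nothing added the two barriers lie 1.1 kcal/mol apart; this step is one of the 49 steps counted.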